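`C/[N+:7]([O-:3])=[CH:1]/c1ccccc1F.FC(F)(F)[C:5]#[CH:4]`

A methyl group sits on N7 of `C/[N+:7]([O-:3])=[CH:1]/c1ccccc1F`, a nitrogen drawn with a positive charge. The same nitrogen carries O3, drawn with a negative charge, and a double bond joins it to C1. C1 bears one hydrogen and a phenyl ring, and that ring has a fluorine on the carbon next to its point of attachment. O3, N7 and C1 thus make a chain of three atoms with the nitrogen in the middle. The partner, `FC(F)(F)[C:5]#[CH:4]`, has a triple bond between C4 and C5. C4 is the terminal carbon and bears one hydrogen, and C5 bears the trifluoromethyl group. None of the four fluorine atoms in the two molecules stands directly on a reacting atom.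

Two new bonds join the molecules: C1-C4 forms between the aryl-bearing carbon and the terminal carbon, and O3-C5 forms between the oxygen and the carbon that bears the trifluoromethyl group. In the same step, C1-N7 drops to a single bond and C4-C5 drops to a double bond. No atom is lost, and the product holds every atom of both reactants.

The product, `C[N:7]1[O:3][C:5](C(F)(F)F)=[CH:4][C@H:1]1c1ccccc1F`, contains a five-membered ring, which runs N7, O3, C5, C4, C1 and back to N7. The formal charges are gone from the drawing. The methyl group stays on the ring nitrogen, next to O3. The trifluoromethyl group stays on C5, which is now bonded to O3 and doubly bonded to C4. C4 keeps its hydrogen. C1 keeps its hydrogen and the fluorinated phenyl ring, and it is now a stereocentre, with the configuration drawn.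

As drawn, this reaction is a 1,3-dipolar cycloaddition of a nitrone to an alkyne; a card of that class is counted over 34 such reactions that we have computed ourselves, each with a path that joins its two ends; all of them are computed here along the path that bonds the substituted carbon of the alkyne to the oxygen end of the dipole, and vary in the group on the nitrone's carbon and in the group on the triple bond. Energies are electronic energies at ωB97M-V/def2-TZVP//B3LYP-D3(BJ)/def2-SVP in the gas phase; a barrier counts from the separated molecules. The card's barriers have a median of 10.7 kcal/mol; eight of ten lie between 8.3 kcal/mol and 14.9 kcal/mol. Tried on its own members, each left out in turn, the median of the others misses the calculated barrier by 1.8 kcal/mol on the mean; 65% of these estimates lie within two kcal/mol. The card's estimate for this reaction, made without it, comes to 10.7 kcal/mol. The barrier from the calculation itself is 10.6 kcal/mol. That lies inside the span of the card's middle eight tenths. The estimate is 0.1 kcal/mol too high; this miss is smaller than the card's mean error, 1.8 kcal/mol. At the saddle point, C1-C4: between 2.05 Å and 2.23 Å in eight of ten of the card's reactions, 2.17 Å by the card's estimate, 2.21 Å in the calculation; O3-C5: between 2.03 Å and 2.27 Å in eight of ten of the card's reactions, 2.11 Å by the card's estimate, 2.03 Å in the calculation. The saddle point is early, judged by how far the bond changes have come.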